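The forecaster had before it the two drawn molecules, the list of bonds that change, the method and the medium; it had no optimised geometry, no energy and no bond order. The structures themselves say a good deal. In the naming used throughout, partner A is `[CH2:9]=[N+:5](C)[N-:6]C(=O)OC`, which bears N5, N6 and C9, and partner B is `[CH2:3]=[CH:1]C`, which bears C1 and C3. In partner A the methylene carbon C9 is drawn with a double bond to the positively charged N5, which also carries a methyl group, and N5 is joined to the negatively charged N6, which in turn is attached to the carbonyl carbon of a methyl ester group. Partner B is an alkene whose C3 is an unsubstituted methylene end and whose C1 carries a methyl group. The product, `COC(=O)[N:6]1[C@H:1](C)[CH2:3][CH2:9][N:5]1C`, is a saturated five-membered ring. To reach it, C9-C3 forms and N6-C1 forms, while C9-N5 drops to a single bond and C3-C1 drops to a single bond. The saddle point treated is the exo one.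

From these drawings the forecaster reasoned that both new bonds would be made in one concerted event. It reasoned that C9 should be the electrophilic end of partner A, since C9 is attached to the cationic nitrogen. The unsubstituted C3 was expected to be the more nucleophilic carbon of partner B, so the forecaster expected the contact between C9 and C3 to be the tighter of the two at the saddle point. The forecaster thought that the negative charge on N6 would be spread into the ester group, and it reasoned that N6 would therefore be a weaker nucleophile. It reasoned further that C1 would be the less accessible and less willing partner for N6, so that the second contact should be the longer one.

For the height of the climb, the forecaster judged that an ester-bearing dipole should be a stabilised one. Partner B was thought to be an unactivated alkene without complementary polarisation, so the pairing was expected to be ordinary in speed. The forecaster assumed that ring closure would cost some conjugation within partner A. It reasoned that the complex of the two partners would lie below the separated molecules, and it expected the barrier counted from there to be correspondingly greater. As to position, the forecaster pictured a transition state that would be central on the path.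

The optimised geometry comes next, one forming bond at a time. At the carbon-carbon contact the saddle point has a C9-C3 distance of 2.25 Å at the transition state, against a C9-C3 distance of 1.54 Å at the product end of the path. The blind forecast of 2.15 Å for C9-C3 at the transition state is 0.10 Å shorter than the calculated value and counts as a hit. At the nitrogen end the optimised structure shows an N6-C1 distance of 2.33 Å, and the ring ends with an N6-C1 distance of 1.48 Å at the product end of the path. For this second contact, the blind forecast of 2.40 Å for N6-C1 at the transition state is 0.07 Å longer than the calculated value and counts as a hit.

The question of energy needs a convention: the level is ωB97M-V/def2-TZVP//B3LYP-D3(BJ)/def2-SVP in the gas phase and the energies are given in electronic energy, unless something else is named; a barrier is counted from the complex of the two partners. Taken apart into its contributions, the 9.2 kcal/mol of electronic energy to distort partner A, the 5.3 kcal/mol of electronic energy to distort partner B and the electronic interaction energy of -15.2 kcal/mol between them add up to the barrier of -0.7 kcal/mol in electronic energy above the separated molecules at B3LYP-D3(BJ)/def2-SVP in the gas phase. Along the whole path the calculation finds a -46.8 kcal/mol reaction energy in electronic energy between the minima at the two ends of the path at ωB97M-V/def2-TZVP//B3LYP-D3(BJ)/def2-SVP in the gas phase. The climb itself comes out as a barrier in electronic energy above the complex of the two partners at ωB97M-V/def2-TZVP//B3LYP-D3(BJ)/def2-SVP in the gas phase that comes to 9.8 kcal/mol. On that quantity, the blind forecast of 19.0 kcal/mol for the barrier in electronic energy above the complex of the two partners at ωB97M-V/def2-TZVP//B3LYP-D3(BJ)/def2-SVP in the gas phase lies 9.2 kcal/mol over the calculated value.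

What remains is where on the path the saddle point stands, which is read from the bonding; bond orders are Wiberg bond orders in the IAO basis and charges are IAO charges, at B3LYP-D3(BJ)/def2-SVP. For the two new bonds the analysis gives C9-C3 with a bond order of 0.33 at the transition state and N6-C1 with a bond order of 0.24. The other two changing bonds appear as C9-N5 with a bond order of 1.42 and C3-C1 with a bond order of 1.60. Expressed as progress, the two forming bonds have made 29% of their change in bond order on average. Concerning the position of the saddle point, the blind forecast that the transition state would be central does not hold: the saddle point is early.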